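Which bonds have to be made and which broken, by atom label? `CC[C:4](C)=[N+:7]=[N-:8].CC(=O)[C:6]#[CH:2]>>CC[C@@:4]1(C)[N:7]=[N:8][CH:2]=[C:6]1C(C)=O`. The step drawn here, read from left to right, is a 1,3-dipolar cycloaddition of a diazo compound to an alkyne.

Two bonds form: C4-C6 and N8-C2. No bond breaks outright; what gives way elsewhere is bond order. C4-N7 drops to a single bond, and C6-C2 drops to a double bond. The link N7-N8 is drawn as a double bond in the diazo compound and as a double bond in the product, and the drawing alone shows no change there.

The diazo compound has C4 as its carbon. C4 carries an ethyl group and a methyl group, bears no hydrogen, and is joined by a double bond to N7. N7 bears a formal positive charge. N8, the outer end of the chain, bears a formal negative charge and has no other neighbour. The chain C4, N7, N8 therefore offers its two ends, C4 and N8, as the atoms that take new partners.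

The other molecule is a terminal alkyne. C2 is the end of the triple bond and carries one hydrogen. C6 is the inner carbon of the triple bond and carries an acetyl group, whose carbon-oxygen double bond is drawn unchanged on both sides.

The labels fix the pairing: C4 joins the acetyl-bearing C6, and N8 joins the hydrogen-bearing C2. The product is a ring of five atoms, C4, N7, N8, C2 and C6, closed by these two new bonds and carrying no formal charges. C4 now bears ethyl, methyl, N7 and C6, and is drawn with one defined configuration.

Gas phase, electronic energies, barriers from the separated molecules; the geometries come from B3LYP-D3(BJ)/def2-SVP. Between B3LYP/def2-SVP and B3LYP-D3(BJ)/def2-SVP this step's barrier moves by -8.3 kcal/mol: from 10.7 kcal/mol to 2.4 kcal/mol. Of its class 226 steps are computed alike: for them that move has a median of -7.9 kcal/mol, and eight of ten lie between -9.7 kcal/mol and -6.2 kcal/mol: this step lies inside that span. In eight of ten or more of these steps the class's median, added to the barrier at B3LYP/def2-SVP, gave the barrier at B3LYP-D3(BJ)/def2-SVP to within 1.8 kcal/mol: on a next step of the class computed alike allow for that much. This step's own sum, 2.8 kcal/mol, misses its barrier at B3LYP-D3(BJ)/def2-SVP by 0.4 kcal/mol: within the allowance.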